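The bonds to be made and broken in this case are read from the labelled reaction `C[S:7]C1CC1.Clc1ccc([C:2](=[O:5])[O:8][OH:1])cc1>>C[S@:7](C1CC1)=[O:1].Clc1ccc([C:2]([OH:5])=[O:8])cc1`. S7-O1 forms and H1-O5 forms. O1-H1 breaks and O1-O8 breaks. Two others change their order: O8-C2 rises to a double bond and C2-O5 drops to a single bond.

On the left stand two partners. The sulfide `C[S:7]C1CC1` has a methyl group and a cyclopropyl group on its sulfur, S7, and S7 has no bond to oxygen. The peroxy acid `[O:5]=[C:2]([O:8][OH:1])c1ccc(Cl)cc1` carries a chlorine on its benzene ring, opposite the group that reacts. In that group, C2 is bonded to the ring, double-bonded to O5 and single-bonded to O8; O8 is bonded to O1, and O1 holds H1. The chain O1, O8, C2, O5 joins the oxygen that carries the hydrogen to the carbonyl oxygen of the same molecule.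

Take O1 through the drawing. It starts between O8 and H1 and ends as the oxygen on S7, and the product is the sulfoxide `C[S@@:7](=[O:1])C1CC1`. H1 ends on O5, the former carbonyl oxygen, and O5 becomes the hydroxyl oxygen of the acid `[O:8]=[C:2]([OH:5])c1ccc(Cl)cc1`. O8, once a peroxide oxygen, becomes its carbonyl oxygen. The two oxygens on C2 swap roles. Sulfur takes up one oxygen atom, the peroxy acid gives up that atom, and the hydrogen stays with the acid part.

The drawn structures name the six bond changes and leave their timing open. All six belong to the same step, and one saddle point carries them. How high is it, and how far does its height differ from one setting to another?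

Energies are electronic, at B3LYP-D3(BJ)/def2-SVP; the barrier is counted from the complex of the two partners; each number in a solvent rests on single points at the gas-phase geometries and is set against the gas phase; 0.5 kcal/mol or less counts as about the same. The calculation gives a barrier of 10.7 kcal/mol in the gas phase for the transfer of O1 to S7. With the conductor-like model, acetonitrile lowers the barrier by 2.3 kcal/mol; toluene lowers it by 1.2 kcal/mol. With SMD, acetonitrile lowers the barrier by 1.4 kcal/mol; toluene lowers it by 0.6 kcal/mol. The two continuum models part most for acetonitrile: SMD gives a barrier 0.9 kcal/mol higher than the conductor-like model.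

Charges are IAO charges. The named atoms are S7 of the sulfide and, in the peroxy acid, O1, H1, O8, C2 and O5; at them S7-O1 forms and H1-O5 forms, O1-H1 breaks and O1-O8 breaks, O8-C2 rises to a double bond and C2-O5 drops to a single bond. At the transition state the named atoms bear 0.58 e more charge, signs aside, than at the reactant end of the path. Of every 100 steps computed alike whose named atoms bear over 0.10 e more charge, signs aside, at the transition state, acetonitrile in the conductor-like model lowers the barrier in 62, leaves it about the same in 21 and raises it in 17: this step is one of the 62 with the lower barrier; in SMD acetonitrile lowers this step's barrier.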